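`c1ccc([C:9]2(c3ccccn3)[N:7]=[N:4][CH2:8][S:1]2)nc1`

Which groups sit on the reacting atoms? C9 carries two pyridine rings, each attached through the carbon next to its ring nitrogen, and its two remaining bonds go to N7 and to S1. C8 is a methylene carbon with two hydrogens, bonded to N4 and to S1. No further substituent stands on N4, N7 or S1.

What is the reaction as drawn? It is `c1ccc([C:9]2(c3ccccn3)[N:7]=[N:4][CH2:8][S:1]2)nc1>>c1ccc([C-:9](c2ccccn2)[S+:1]=[CH2:8])nc1.[N:7]#[N:4]`. As drawn, from left to right, this step is a loss of dinitrogen from a 2,5-dihydro-1,3,4-thiadiazole to a reactive thiocarbonyl ylide, which goes on to a thiirane in the Barton-Kellogg olefination.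

What does the reactant's ring look like? The reactant holds one five-membered ring, which runs C9, N7, N4, C8, S1 and back to C9. N7 and N4 share a double bond, and they are the ring's two neighbouring nitrogens. The sulfur S1 stands between the two carbons, and no atom of the ring bears a formal charge as drawn.

Which bonds change between these labelled atoms? Two ring bonds break: C8-N4 and N7-C9. N4 and N7 leave the ring as dinitrogen, with N4-N7 now a triple bond. C8-S1 rises to a double bond.

What is new in the organic product? The five-membered ring is gone. C9 now has three neighbours and bears a formal negative charge, S1 bears a formal positive charge, and C8 is a terminal methylene carbon.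

Barriers from the reactant at its lowest located minimum, in electronic energy, in the gas phase, on geometries optimised at B3LYP-D3(BJ)/def2-SVP. This step's barrier reads 24.2 kcal/mol at M06-2X/def2-TZVP and 26.6 kcal/mol at ωB97M-V/def2-TZVP, a move by +2.4 kcal/mol. The class's own record, 36 steps computed alike: a median move of +1.8 kcal/mol, eight of ten from +1.2 kcal/mol to +2.5 kcal/mol: this step lies inside that span. The barrier at ωB97M-V/def2-TZVP of a next step computed alike is estimated by its barrier at M06-2X/def2-TZVP with the class's median added, give or take 0.7 kcal/mol: eight of ten or more of the counted steps lay inside. Left as it stands, this step's 24.2 kcal/mol at M06-2X/def2-TZVP lies 2.4 kcal/mol from its barrier at ωB97M-V/def2-TZVP; the sum comes to 26.0 kcal/mol with the median, 0.6 kcal/mol away: within the allowance. This step is one of the 36 steps counted.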